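On the alkene `O=[N+]([O-])[C:7]1=[CH:5]CCC1`, C7 carries the nitro group and C5 carries a hydrogen, and both are members of a carbocycle of five atoms. On the azide `[N-:9]=[N+:8]=[N:2]c1ccccc1Cl`, N2 carries the aryl ring, N8 is the central nitrogen and N9 is the terminal one. The alkene is the same in all six members, and the reaction is drawn here for the 2-chlorophenyl member: `Clc1ccccc1[N:2]=[N+:8]=[N-:9].O=[N+]([O-])[C:7]1=[CH:5]CCC1>>O=[N+]([O-])[C@:7]12CCC[C@H:5]1[N:9]=[N:8][N:2]2c1ccccc1Cl`. Two bonds form, N2-C7 and N9-C5. C7-C5 drops to a single bond, and so does N2-N8. At the transition state the reacting atoms N2, N8, N9, C5 and C7 form a ring of five atoms.

What differs from member to member is the group on N2, and the change sits on the aryl ring, away from the reacting atoms. The members fall into three groups by the place of the substituent. The 2-chlorophenyl member has its chlorine at the ortho position. The 3-cyanophenyl member, `N#Cc1cccc(N=[N+]=[N-])c1`, has its cyano group at the meta position, and the 3-fluorophenyl and 3-chlorophenyl members have a halogen there. The 4-fluorophenyl member, `[N-]=[N+]=Nc1ccc(F)cc1`, and the 4-cyanophenyl member, `N#Cc1ccc(N=[N+]=[N-])cc1`, have their substituent at the para position.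

From the structures one would expect the nitro group to make the alkene the electron-poor partner, with the azide feeding electrons into it. The forecaster reasoned that the barrier should rise as the aryl ring drains electron density from the azide. The forecaster expected that the 4-cyanophenyl member would have the highest barrier, because its cyano group would be in direct conjugation with N2. The 3-cyanophenyl member should sit just below it. The forecaster thought that para fluorine would largely cancel its own pull by donating back into the ring, and it expected that the 4-fluorophenyl member would have the lowest barrier. The two meta halogens should act by induction alone, and fluorine should be the stronger of them. The 3-chlorophenyl member should therefore sit slightly below the 3-fluorophenyl member. The forecaster reasoned that the ortho chlorine would get in the way of N2 on its approach to C7 and would twist the ring. That cost should place the 2-chlorophenyl member above the meta halogens and below the two cyano-bearing rings.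

The setting, unless another is named: electronic energy, ωB97M-V/def2-TZVP//B3LYP-D3(BJ)/def2-SVP, the gas phase, with a barrier measured from the separated molecules. The blind forecast that the barriers would rise in the order the 4-fluorophenyl member, the 3-chlorophenyl member, the 3-fluorophenyl member, the 2-chlorophenyl member, the 3-cyanophenyl member and the 4-cyanophenyl member does not hold: in rising order of the barrier in electronic energy above the separated molecules at ωB97M-V/def2-TZVP//B3LYP-D3(BJ)/def2-SVP in the gas phase: the 2-chlorophenyl member, 12.9 kcal/mol; the 4-fluorophenyl member, 14.9 kcal/mol, and the 3-chlorophenyl member, 15.2 kcal/mol, and the 3-cyanophenyl member, 15.4 kcal/mol, and the 3-fluorophenyl member, 15.4 kcal/mol, and the 4-cyanophenyl member, 15.7 kcal/mol, about the same. The series as a whole covers a range of 2.8 kcal/mol between the lowest and the highest value of the barrier in electronic energy above the separated molecules at ωB97M-V/def2-TZVP//B3LYP-D3(BJ)/def2-SVP in the gas phase in the series.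

Does the reaction energy go along with the barrier? In rising order of the reaction energy in electronic energy between the separate, relaxed molecules of the two sides at ωB97M-V/def2-TZVP//B3LYP-D3(BJ)/def2-SVP in the gas phase: the 2-chlorophenyl member, -35.0 kcal/mol, and the 3-fluorophenyl member, -34.3 kcal/mol, and the 4-cyanophenyl member, -34.3 kcal/mol, and the 3-chlorophenyl member, -34.1 kcal/mol, and the 3-cyanophenyl member, -34.1 kcal/mol, and the 4-fluorophenyl member, -34.0 kcal/mol, about the same.

The geometry of the saddle point comes next. For this and for the charges, the charges are IAO charges and the bond orders are of Wiberg's kind, in the IAO basis, at B3LYP-D3(BJ)/def2-SVP. The transition state is early in all six members. The two forming bonds can be read member by member. N9-C5 at the transition state of the 2-chlorophenyl member, 2.01 Å, is shorter than N2-C7, 2.18 Å. The calculation has N2-C7 at 2.19 Å and N9-C5 at 2.03 Å at the transition state of the 3-cyanophenyl member, then N2-C7 at 2.20 Å and N9-C5 at 2.03 Å at the transition state of the 4-fluorophenyl member, then N2-C7 at 2.19 Å and N9-C5 at 2.03 Å at the transition state of the 4-cyanophenyl member. It also has N2-C7 at 2.19 Å and N9-C5 at 2.03 Å at the transition state of the 3-fluorophenyl member, and N2-C7 at 2.19 Å and N9-C5 at 2.03 Å at the transition state of the 3-chlorophenyl member.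

One atom can be traced along the path. The computed 2-chlorophenyl path has N2 with a charge of -0.25 e at the reactant end of the path for the 2-chlorophenyl member, and then N2 with a charge of -0.18 e at the transition state of the 2-chlorophenyl member. The computed 4-fluorophenyl path has N2 with a charge of -0.25 e at the reactant end of the path for the 4-fluorophenyl member, and then N2 with a charge of -0.17 e at the transition state of the 4-fluorophenyl member.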